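Which bonds have to be made and which broken, by atom label, in this step: `c1ccc([N-:8][N+:2]#[CH:9])cc1.c1coc([CH:4]=[O:7])n1>>c1ccc([N:8]2[N:2]=[CH:9][O:7][C@@H:4]2c2ncco2)cc1`?

As drawn, from left to right, this step is a 1,3-dipolar cycloaddition of a nitrile imine to a carbonyl group.

Two bonds have to be made: C9-O7 and N8-C4. No bond has to be broken outright: every pair of atoms joined on the left stays joined on the right. The other changes lie in bond multiplicity. C9-N2 is a triple bond on the left and a double bond on the right. O7-C4 is a double bond on the left and drops to a single bond.

Now the molecules. The first reactant has a chain of three atoms, N8, N2 and C9. N8 carries the formal negative charge and a phenyl group, N2 carries the formal positive charge, and C9, at the other end, carries one hydrogen. The second reactant is an aldehyde: C4 is the carbonyl carbon, double bonded to O7, with one hydrogen and an oxazole ring on it. That ring is attached through its carbon between the ring oxygen and the ring nitrogen.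

The product side holds one neutral molecule with a new five-membered ring of two carbons, two nitrogens and one oxygen. In that ring O7 links C9 to C4, N8 links N2 to C4, and N2 and C9 share the double bond. N8 is now a neutral ring nitrogen with three single bonds, to N2, to C4 and to the phenyl group. C4 now has four different substituents, hydrogen, O7, N8 and the oxazole ring, and is drawn as a stereocentre with a defined configuration.

Each reaction energy is taken between the separate, relaxed molecules of the two sides; the comparison is of electronic energies in the gas phase; the geometries come from B3LYP-D3(BJ)/def2-SVP and stay the same at both levels.

This step's reaction energy is -54.1 kcal/mol at M06-2X/def2-TZVP and -56.5 kcal/mol at ωB97M-V/def2-TZVP; that is a shift of -2.4 kcal/mol.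

Within the class, over 67 counted steps, the shift has a median of -2.0 kcal/mol, eight of ten from -2.9 kcal/mol to -1.3 kcal/mol; this step, one of those counted, lies inside that span.

Given a further step of the class, the estimate of the reaction energy at ωB97M-V/def2-TZVP is the value at M06-2X/def2-TZVP less 2.0 kcal/mol, usually to within 0.9 kcal/mol (how far that span reaches from its median); such a margin covers the move from one level to the other and says nothing of the error left at the second.

On this step: -54.1 kcal/mol less 2.0 kcal/mol gives -56.1 kcal/mol, where ωB97M-V/def2-TZVP gives -56.5 kcal/mol, a gap of 0.4 kcal/mol, inside the margin.

How often such an estimate holds was counted on some computed cases of the class; for further cases it may hold less often.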